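Let us begin at the reactant end of the path, before any bond has started to change. Take the reaction as drawn: `C/[N:2]=[C:4](\c1ccc(OC(F)(F)F)cc1)[N:6]=[N+:1]=[N-:7]>>C[n:2]1[c:4](-c2ccc(OC(F)(F)F)cc2)[n:6][n:1][n:7]1`. The step drawn here, read from left to right, is an azide-tetrazole ring closure.

Now look at the left-hand side. What do you have there? An open chain of atoms: a methyl group on N2, then N2 joined by a double bond to C4, then C4 joined by a single bond to N6, and from N6 the azide runs on through N1 to N7. That gives you three nitrogens in a row, N6, N1 and N7, drawn with double bonds between them, a formal plus charge on N1 and a formal minus charge on N7. The molecule as a whole is neutral. What else does C4 carry? A phenyl ring, joined to C4 by a single bond. On that ring, opposite the point of attachment, stands a trifluoromethoxy group: an oxygen that links the ring to a carbon with three fluorines. The reacting atoms thus carry one methyl group, on N2, and one aryl group, on C4, while N6, N1 and N7 carry no substituent at all.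

Which atoms have to meet? Walk along the chain: N2, C4, N6, N1, N7. You count five atoms, and the two ends of that walk are N2 and N7. Join them and the chain closes on itself. The one new bond is N2-N7, which forms between the nitrogen bearing the methyl group and the terminal nitrogen of the azide. Does anything break? As drawn, nothing does: each atom of the chain stays attached to its neighbours. What changes is the bonding along the chain: N2-C4 drops to a single bond, and C4-N6 gains double-bond character.

Now the right-hand side. The product is a tetrazole, a five-membered ring of four nitrogens and one carbon. The methyl group stays on N2 and the aryl group stays on C4. The formal charges of the azide are gone from the drawing. The whole step takes one molecule to one molecule, with no partner.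

How far has the new bond come at the saddle point, and where does that stand among the other steps of the class?

A bond's progress is the share made of its change in Wiberg bond order from end to end of the path; the energies, electronic, in the gas phase, at B3LYP-D3(BJ)/def2-SVP, count from the minimum at the reactant end of the path. The barrier comes to 13.0 kcal/mol, the reaction energy to -17.9 kcal/mol. At the saddle point N2-N7 measures 2.19 Å (bond order 0.32). 23%: so far the forming bond has come at the saddle point; over 382 steps of the class, computed alike, the median is 36%, and the middle eight tenths run from 23% to 39%: this step lies at the lower edge of that span, within a point of its end. Cut in two at their median reaction energy, +0.9 kcal/mol, these steps part so: the half with the lower reaction energies has its saddle points at a median of 25%, the other half at 38%: in this class the bonds have come less far at the saddle points of the steps with the lower reaction energies; this step is of the half with the lower reaction energies. Taken class by class, 87 classes computed alike: the classes' saddle points lie at a median of 27% in the third with the most downhill median reaction energies (-107.9 kcal/mol to -31.5 kcal/mol), 39% in the middle third, 51% in the third at the uphill end (-9.5 kcal/mol to +39.7 kcal/mol); this step's class, at +0.9 kcal/mol, belongs to the last third; for related steps textbooks know this direction, the more downhill the earlier the saddle point, as the Hammond postulate. Within 13 points of the median of this step's class: there lie eight of ten or more of its steps, and so much a next step of the class has to allow for; less far the lower that next step's reaction energy. At the more reliable ωB97M-V/def2-TZVP the median reaction energy for this step's class would be about -5 kcal/mol in place of +0.9 kcal/mol, so over half of the steps counted for it are downhill, not uphill.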